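What happens when this nitrile oxide meets this bromo ester, and does its barrier stay one number wherever it is quoted?

Start with the ring in which the bonds change, and read it off the reaction as drawn: `C=C[C:9]#[N+:8][O-:4].COC(=O)[C:5](Br)=[CH2:6]>>C=C[C:9]1=[N:8][O:4][CH2:6][C@:5]1(Br)C(=O)OC`. At the saddle point the reacting atoms form a ring of five: C9, N8 and O4 from one partner, C5 and C6 from the other.

Take the nitrile oxide, `C=C[C:9]#[N+:8][O-:4]`. Its three reacting atoms run in a chain: C9, N8, O4. C9 carries a vinyl group and is triply bonded to N8. N8 bears a formal plus charge and O4 a formal minus charge, and O4 is bonded to N8 alone. The two ends of that chain are C9 and O4.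

Now the bromo ester, `[CH2:6]=[C:5](Br)C(=O)OC`. Its carbon-carbon double bond joins C5 and C6. C5 carries the bromine atom and the methyl ester group, and C6 is a methylene end.

The labels say which end goes where: C9 bonds to C5, and O4 bonds to C6. Follow the ring of the product as drawn, `C=C[C:9]1=[N:8][O:4][CH2:6][C@:5]1(Br)C(=O)OC`: C9, N8, O4, C6, C5 and back to C9, five atoms in all. Two bonds form in this step, C9-C5 and O4-C6. C5-C6 drops to a single bond. C9-N8 is drawn triple on the left and double on the right, and the formal charges on N8 and O4 are gone. N8-O4 is drawn single on both sides. C5 now bears four different groups, and the product is drawn with one configuration there. The vinyl group on C9 is drawn the same on both sides.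

How high is the pass between the two sides?

No structure was relaxed in a solvent: each number there rests on single points at the gas-phase geometries and is set against the gas phase; energies are electronic, at B3LYP-D3(BJ)/def2-SVP, the barrier counted from the complex of the two partners; 0.5 kcal/mol or less counts as about the same. The calculation finds a barrier of 15.8 kcal/mol in the gas phase for this step. Acetonitrile raises the barrier by 0.6 kcal/mol in the conductor-like model and raises it by 0.8 kcal/mol in SMD. Toluene raises the barrier by 0.3 kcal/mol in the conductor-like model and raises it by 0.8 kcal/mol in SMD: the first counts as about the same as in the gas phase. Between the two solvents in the conductor-like model the barrier differs by 0.3 kcal/mol, which counts as about the same. Charges are IAO charges. The labelled atoms are C9, N8 and O4 of the nitrile oxide and C5 and C6 of the bromo ester, and at them C9-C5 and O4-C6 form, C5-C6 drops to a single bond, and C9-N8 goes from triple to double as drawn. Signs aside, the labelled atoms bear 0.12 e less charge at the transition state than at the reactant end of the path. Take 100 steps computed alike whose labelled atoms bear over 0.10 e less charge, signs aside, at the transition state: acetonitrile in the conductor-like model lowers the barrier in 31 of them, leaves it about the same in 38 and raises it in 31; this step is among the 31 with the higher barrier; in SMD acetonitrile raises this step's barrier.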